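How does the step `C[C:8](C)=[S+:9][O-:6].CC(C)OC[C:2]#[CH:4]>>CC(C)OC[C:2]1=[CH:4][C:8](C)(C)[S:9][O:6]1` run from left to right?

The bonds change in a ring of five atoms: C2, C4, C8, S9 and O6. The step drawn here, read from left to right, is a 1,3-dipolar cycloaddition of a sulfine (a thiocarbonyl oxide) to an alkyne. Partner A is `C[C:8](C)=[S+:9][O-:6]`, which bears O6, C8 and S9, and partner B is `[CH:4]#[C:2]COC(C)C`, which bears C2 and C4. Two bonds form, C8-C4 and O6-C2, and they close that ring. C8-S9 drops to a single bond, and C4-C2, drawn triple on the left, is drawn double on the right. S9 stays bonded to O6 in the product, where the ring joins O6 to C2 and S9 to C8. On the left, S9 bears a formal positive charge and O6 a formal negative charge; the product drawing carries no formal charges. C4 is the terminal carbon of the alkyne and C2 its inner carbon. C8 carries two methyl groups, C4 carries one hydrogen, and C2 carries a methylene group linked through an ether oxygen to an isopropyl group. How far have the two new bonds come at the saddle point, which partner gives electrons, how high is the barrier, and where does the step end?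

Charges are IAO charges and bond orders are Wiberg bond orders in the IAO basis, at B3LYP-D3(BJ)/def2-SVP. The optimised structure has lengths of 2.16 Å for C8-C4 and 2.23 Å for O6-C2 at the transition state. The path runs in one stage, and the saddle point is early. C8-C4 stands at 37% of its change in bond order at the transition state, and O6-C2 stands at 24% of its change in bond order. The two forming bonds show a synchronicity of 0.80 at the transition state. The bonds of the drawn framework carry a C8-S9 bond order of 1.27 at the transition state, a C4-C2 bond order of 2.47 and an S9-O6 bond order of 1.15.

The setting, unless another is named: electronic energy with zero-point energy, ωB97X-D/def2-TZVP//B3LYP-D3(BJ)/def2-SVP, the gas phase, with a barrier measured from the complex of the two partners. Which partner gives electrons? Partner B has given up 0.03 e of charge at the transition state, and partner A has taken up 0.03 e of charge at the transition state. Across the orbitals of the two molecules, the gap from the HOMO of partner A to the LUMO of partner B at B3LYP-D3(BJ)/def2-SVP, 7.0 eV, is larger than the gap from the HOMO of partner B to the LUMO of partner A at B3LYP-D3(BJ)/def2-SVP, 5.5 eV.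

How high is the barrier? The calculation gives a barrier of 29.9 kcal/mol at ωB97X-D/def2-TZVP//B3LYP-D3(BJ)/def2-SVP in the gas phase, in electronic energy with zero-point energy, above the complex of the two partners. What does it cost to bend each partner into shape? The electronic distortion energy of partner A at B3LYP-D3(BJ)/def2-SVP in the gas phase, 16.4 kcal/mol, is larger than that of partner B, 8.8 kcal/mol. Where does the step end? The calculation closes the path with a reaction energy of -39.4 kcal/mol at ωB97X-D/def2-TZVP//B3LYP-D3(BJ)/def2-SVP in the gas phase, in electronic energy with zero-point energy, between the minima at the two ends of the path.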